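`N#C[C:8]1=[C:5](c2cccc(F)c2)[O:6][C:4](=[O:7])[C:1]1=[O:2]`

Notes to self, so I can rebuild this one from the drawing. The reactant is a five-membered ring. C4 carries the carbonyl oxygen O7 and sits between O6 and C1, and C1 carries its own carbonyl oxygen O2. C5, next to O6, carries the fluorinated phenyl ring. C8, next to C1, carries the cyano group.

The step as drawn is `N#C[C:8]1=[C:5](c2cccc(F)c2)[O:6][C:4](=[O:7])[C:1]1=[O:2]>>N#C[C:8]([C:5](c1cccc(F)c1)=[O:6])=[C:1]=[O:2].[C-:4]#[O+:7]`.

The step drawn here, read from left to right, is a loss of carbon monoxide from a furan-2,3-dione to an alpha-oxoketene.

Reading the drawing: O6-C4 breaks and C4-C1 breaks, so C4 leaves with O7 as carbon monoxide. C1-C8 rises to a double bond, O6-C5 rises to a double bond, C4-O7 rises to a triple bond, and C8-C5 drops to a single bond. C1 ends up as the central carbon of the ketene.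

The forecaster reasoned that C4-C1 was a fragile link between two carbonyl carbons. It reasoned that the stability of the departing carbon monoxide should ease the climb. The forecaster thought that the lost conjugation between O6 and C4 should push the other way. The forecaster expected a ketene plus carbon monoxide to be less bound than the closed dione, so the reaction should be uphill in electronic energy.

How high is the climb, then? For everything below, unless something else is named, an energy here is an electronic energy at ωB97M-V/def2-TZVP on geometries from B3LYP-D3(BJ)/def2-SVP in the gas phase, and a barrier is counted from the reactant at its lowest located minimum. The calculation arrives at a barrier in electronic energy above the reactant at its lowest located minimum at ωB97M-V/def2-TZVP//B3LYP-D3(BJ)/def2-SVP in the gas phase that comes to 28.8 kcal/mol. The blind forecast of 32.0 kcal/mol for the barrier in electronic energy above the reactant at its lowest located minimum at ωB97M-V/def2-TZVP//B3LYP-D3(BJ)/def2-SVP in the gas phase came out 3.2 kcal/mol too high.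

That is one saddle point, and it can be quoted in several kinds of energy. Zero-point energy comes next, with a barrier in electronic energy with zero-point energy above the reactant at its lowest located minimum at ωB97M-V/def2-TZVP//B3LYP-D3(BJ)/def2-SVP in the gas phase that comes to 25.8 kcal/mol. Enthalpy brings a barrier in enthalpy above the reactant at its lowest located minimum at ωB97M-V/def2-TZVP//B3LYP-D3(BJ)/def2-SVP in the gas phase that comes to 26.7 kcal/mol. The harmonic treatment yields a barrier in free energy (harmonic, 1 atm) above the reactant at its lowest located minimum at ωB97M-V/def2-TZVP//B3LYP-D3(BJ)/def2-SVP in the gas phase that comes to 24.4 kcal/mol. Grimme's handling of the low modes yields a barrier in free energy (low modes after Grimme, 1 atm) above the reactant at its lowest located minimum at ωB97M-V/def2-TZVP//B3LYP-D3(BJ)/def2-SVP in the gas phase that comes to 24.9 kcal/mol.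

The standard state of a free energy is the reference concentration at which each dissolved species is counted. On that reference, the harmonic treatment shows a barrier in free energy (harmonic, 1 M) above the reactant at its lowest located minimum at ωB97M-V/def2-TZVP//B3LYP-D3(BJ)/def2-SVP in the gas phase that comes to 24.4 kcal/mol. The low-mode treatment shows a barrier in free energy (low modes after Grimme, 1 M) above the reactant at its lowest located minimum at ωB97M-V/def2-TZVP//B3LYP-D3(BJ)/def2-SVP in the gas phase that comes to 24.9 kcal/mol.

Then there is the question of where the count starts. The path has a zero of its own in the minimum at its reactant end. Taken from there, the step has a barrier in electronic energy above the minimum at the reactant end of the path at ωB97M-V/def2-TZVP//B3LYP-D3(BJ)/def2-SVP in the gas phase that comes to 28.8 kcal/mol.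

Now, where the step leads. The step carries a reaction energy of 14.6 kcal/mol in electronic energy between the minima at the two ends of the path at ωB97M-V/def2-TZVP//B3LYP-D3(BJ)/def2-SVP in the gas phase. The geometry functional yields a reaction energy of 23.4 kcal/mol in electronic energy between the minima at the two ends of the path at B3LYP-D3(BJ)/def2-SVP in the gas phase. The freed molecules show a reaction energy of 16.7 kcal/mol in electronic energy between the separate, relaxed molecules of the two sides at ωB97M-V/def2-TZVP//B3LYP-D3(BJ)/def2-SVP in the gas phase. The blind forecast of 8.0 kcal/mol for the reaction energy in electronic energy between the separate, relaxed molecules of the two sides at ωB97M-V/def2-TZVP//B3LYP-D3(BJ)/def2-SVP in the gas phase came out 8.7 kcal/mol too low.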